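Let us begin with what the forecaster could see, and what stayed hidden. On the board were the two drawn molecules, the product, the list of bonds that change, and the method to be used. No energy, no length, no bond order was in view. We write the reaction out as `[CH2:9]=[N+:6]=[N-:3].C/[CH:7]=[CH:2]/C>>C[C@H:7]1[CH2:9][N:6]=[N:3][C@@H:2]1C`. To fix the names, partner A is `[CH2:9]=[N+:6]=[N-:3]`, which bears N3, N6 and C9, and partner B is `C/[CH:7]=[CH:2]/C`, which bears C2 and C7.

Reading the drawings is free to anybody. C9-C7 forms and N3-C2 forms, and with them a ring closes. The product `C[C@H]1CN=N[C@@H]1C` is a ring of five atoms that carries two methyl groups on neighbouring carbons.

Now the reasoning from the structures alone. The forecaster pictured one single event in which the two ends of the three-atom partner reach the two alkene carbons. The forecaster reasoned that the carbon end of that partner is the more nucleophilic and the more strongly bonding end, and that its contact to the alkene should therefore be the shorter of the two. The nitrogen end was expected to make a weaker and longer contact. The forecaster argued that the two methyl groups make the alkene richer in electrons, and that this would raise the barrier somewhat and lengthen the forming bonds slightly. The forecaster thought that trading two pi bonds for two sigma bonds and a ring should release a good deal of energy. From that release it inferred that the saddle point would come early, with both forming bonds still long. For the barrier it assumed a start from the complex of the pair, and it expected a penalty for organising the two molecules to be part of the height.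

That is all of the forecast that we carry over. We turn to the optimised saddle point and go through it item by item, geometry before energy.

The reacting atoms form a ring of five atoms there, and the structure has a single imaginary frequency of 481i cm-1. We look at the carbon-carbon contact, where the calculation finds a C9-C7 distance of 2.24 Å at the transition state. For this distance, the forecast of 2.25 Å for C9-C7 was 0.01 Å too long, which counts as a hit. At the other end of the path the same pair of atoms shows a C9-C7 distance of 1.54 Å at the product end of the path.

Next comes the nitrogen-carbon contact. The saddle point has an N3-C2 distance of 2.30 Å at the transition state. The forecast of 2.42 Å for N3-C2 was 0.12 Å too long, which counts as a hit. The finished ring, for its part, has an N3-C2 distance of 1.49 Å at the product end of the path.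

Lengths say where the atoms are; how far has the bonding itself come? We need a convention for that question: charges are IAO charges and bond orders are Wiberg bond orders in the IAO basis, at B3LYP-D3(BJ)/def2-SVP. In those terms C9-C7 stands at 36% of its change in bond order at the transition state, and N3-C2 stands at 30% of its change in bond order. Over the pair, the two forming bonds have made 33% of their change in bond order on average. Two bonds inside the partners can be asked in the same way: the computed structure shows a bond order of 1.57 for C7-C2 and a bond order of 2.27 for N6-N3. On the place of the saddle point along the path, the blind forecast that the transition state would be early holds: the saddle point is early.

What remains is the height of the climb, and before any energy goes on the board we settle how energies are quoted: the level is ωB97M-V/def2-TZVP//B3LYP-D3(BJ)/def2-SVP in the gas phase and the energies are given in free energy (harmonic, 1 M), unless something else is named; a barrier is counted from the complex of the two partners. We can ask what each molecule pays to reach its shape at the saddle point. Here the electronic distortion energy of partner B at B3LYP-D3(BJ)/def2-SVP in the gas phase, 8.2 kcal/mol, is smaller than that of partner A, 19.8 kcal/mol. Set against these two costs is an electronic interaction energy of -12.7 kcal/mol between the two distorted partners at the transition state at B3LYP-D3(BJ)/def2-SVP in the gas phase. From the separated molecules the computation arrives at a barrier of 15.4 kcal/mol in electronic energy above the separated molecules at B3LYP-D3(BJ)/def2-SVP in the gas phase. Across the whole step we have a reaction energy of -26.0 kcal/mol in free energy (harmonic, 1 M) between the minima at the two ends of the path at ωB97M-V/def2-TZVP//B3LYP-D3(BJ)/def2-SVP in the gas phase. Finally the quantity that was asked for, which comes out as a barrier of 27.0 kcal/mol in free energy (harmonic, 1 M) above the complex of the two partners at ωB97M-V/def2-TZVP//B3LYP-D3(BJ)/def2-SVP in the gas phase. As to this number, the blind forecast of 21.0 kcal/mol for the barrier in free energy (harmonic, 1 M) above the complex of the two partners at ωB97M-V/def2-TZVP//B3LYP-D3(BJ)/def2-SVP in the gas phase was 6.0 kcal/mol too low.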